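Study notes on the pyrone step. Start with the drawing. In `O=c1o[cH:4][cH:5][cH:3][cH:6]1`, C4 sits next to the ring oxygen and C6 sits next to the ring carbonyl carbon, with C5 and C3 between them. In `C[C:1](Br)=[CH2:2]`, C1 carries a bromine and a methyl group, while C2 is a bare methylene end. The whole step as drawn:

`O=c1o[cH:4][cH:5][cH:3][cH:6]1.C[C:1](Br)=[CH2:2]>>C[C@@:1]1(Br)[C@H:4]2OC(=O)[C@H:6]([CH:3]=[CH:5]2)[CH2:2]1`

As drawn, from left to right, this step is a Diels-Alder reaction of a 2-pyrone with an alkene.

Two bonds form, C6-C2 and C4-C1. C5-C4, C6-C3 and C2-C1 drop to single bonds, and C3-C5 rises to a double bond. The product is bicyclic, with the ring oxygen and the carbonyl carbon forming a bridge. C1 ends up bearing the methyl group, the bromine and two ring bonds.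

What should all this cost? The forecaster reasoned that the conjugated ring would give up delocalisation once two of its carbons turn tetrahedral. It expected that loss to push the barrier up and to trim the energy released. The forecaster thought the bromine and methyl group would polarise the alkene only weakly, and it expected a weak orbital match with the pyrone. The forecaster expected extra cost at C1 in both the transition state and the adduct, since that carbon becomes quaternary. The forecaster expected a barrier clearly above that of an open-chain diene with a simple alkene. It expected a downhill reaction, with the gain of two sigma bonds partly offset by lost conjugation and that cost at C1.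

Time for energies. What follows is electronic energy at ωB97M-V/def2-TZVP on geometries from B3LYP-D3(BJ)/def2-SVP in the gas phase, with each barrier counted from the separated molecules, wherever nothing else is named. The climb comes out as a barrier of 23.1 kcal/mol in electronic energy above the separated molecules at ωB97M-V/def2-TZVP//B3LYP-D3(BJ)/def2-SVP in the gas phase. Concerning the barrier, the blind forecast of 29.0 kcal/mol for the barrier in electronic energy above the separated molecules at ωB97M-V/def2-TZVP//B3LYP-D3(BJ)/def2-SVP in the gas phase came out 5.9 kcal/mol too high.

That count starts at the separated molecules. The minimum at the reactant end of the path is another starting point. From there the calculation has a barrier of 29.1 kcal/mol in electronic energy above the complex of the two partners at ωB97M-V/def2-TZVP//B3LYP-D3(BJ)/def2-SVP in the gas phase. The geometry's own level has two zeros as well. Counted from the complex of the two partners the barrier in electronic energy at B3LYP-D3(BJ)/def2-SVP in the gas phase is 7.7 kcal/mol higher than counted from the separated molecules. One caution: in a basis of this size each partner borrows the other's basis functions once the two are close, which lowers the complex and the transition state by a few kcal/mol against the separated molecules (basis-set superposition).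

Now hold the structures fixed and change the level. One set of structures, the saddle point and the minima on both sides as optimised at B3LYP-D3(BJ)/def2-SVP, gives a barrier in electronic energy above the separated molecules in the gas phase of 18.6 kcal/mol at B3LYP-D3(BJ)/def2-SVP, 29.6 kcal/mol at B3LYP/6-31G(d), 23.1 kcal/mol at M06-2X/def2-TZVP, 22.3 kcal/mol at ωB97X-D/def2-SVP and 23.1 kcal/mol at ωB97M-V/def2-TZVP. Taking the shifts one at a time, going from B3LYP-D3(BJ)/def2-SVP to ωB97X-D/def2-SVP//B3LYP-D3(BJ)/def2-SVP, in electronic energy in the gas phase, raises the barrier, counted from the separated molecules, by 3.7 kcal/mol. Next, going from B3LYP-D3(BJ)/def2-SVP to M06-2X/def2-TZVP//B3LYP-D3(BJ)/def2-SVP, in electronic energy in the gas phase, raises the barrier, counted from the separated molecules, by 4.5 kcal/mol. Last, going from B3LYP-D3(BJ)/def2-SVP to B3LYP/6-31G(d)//B3LYP-D3(BJ)/def2-SVP, in electronic energy in the gas phase, raises the barrier, counted from the separated molecules, by 11.0 kcal/mol.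

Where does the step lead? The path ends with a reaction energy of -24.3 kcal/mol in electronic energy between the minima at the two ends of the path at ωB97M-V/def2-TZVP//B3LYP-D3(BJ)/def2-SVP in the gas phase. The geometry's own level has a reaction energy of -17.9 kcal/mol in electronic energy between the minima at the two ends of the path at B3LYP-D3(BJ)/def2-SVP in the gas phase. The separate molecules give a reaction energy of -30.3 kcal/mol in electronic energy between the separate, relaxed molecules of the two sides at ωB97M-V/def2-TZVP//B3LYP-D3(BJ)/def2-SVP in the gas phase. The blind forecast of -23.0 kcal/mol for the reaction energy in electronic energy between the separate, relaxed molecules of the two sides at ωB97M-V/def2-TZVP//B3LYP-D3(BJ)/def2-SVP in the gas phase came out 7.3 kcal/mol too high.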